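Bonds to track in `CC(=O)OC[C:8]1=[CH:3][N:5](C(C)=O)[CH2:2]1>>CC(=O)OC[C:8](/[CH:3]=[N:5]/C(C)=O)=[CH2:2]`: N5-C2 breaks, N5-C3 rises to a double bond, C8-C2 rises to a double bond, and C3-C8 drops to a single bond. The reactant holds a four-membered ring, and the product holds none. Its one carbon-carbon double bond sits in that ring. The product carries a carbon-carbon double bond and a carbon-nitrogen double bond, linked by C3-C8. In the drawing, an acetyl group stays on N5 and the acetoxymethyl arm stays on C8.

The step drawn here, read from left to right, is a ring opening of N-acyl-2-azetines to N-acyl-1-azadienes.

What I need to pin down for later: how high is the saddle point between these two ends? From which zero is that height counted, and does the choice change the number? How far does the number move when the same geometries go to other levels? Whenever I quote "the barrier", I want to know which of these numbers I mean.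

So a convention comes before any figure. Energies are given in electronic energy at ωB97M-V/def2-TZVP//B3LYP-D3(BJ)/def2-SVP in the gas phase and a barrier is counted from the reactant at its lowest located minimum, unless something else is named. That gives my reference figure: the step has a 37.0 kcal/mol barrier in electronic energy above the reactant at its lowest located minimum at ωB97M-V/def2-TZVP//B3LYP-D3(BJ)/def2-SVP in the gas phase.

Now the zero. Only one molecule reacts, so there are no separated partners and no complex to choose between. One other starting point remains, the minimum reached by following the path to its reactant end. Taken from there, the step shows a 37.0 kcal/mol barrier in electronic energy above the minimum at the reactant end of the path at ωB97M-V/def2-TZVP//B3LYP-D3(BJ)/def2-SVP in the gas phase.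

Next comes the level, with the structures held fixed. On the geometries optimised at B3LYP-D3(BJ)/def2-SVP, the saddle point's and those of the minima on both sides, the barrier in electronic energy above the reactant at its lowest located minimum in the gas phase comes to 35.6 kcal/mol at B3LYP-D3(BJ)/def2-SVP, 32.9 kcal/mol at B3LYP-D3(BJ)/def2-TZVP, 38.4 kcal/mol at M06-2X/6-311+G(d,p), 38.8 kcal/mol at ωB97X-D/def2-TZVP and 37.0 kcal/mol at ωB97M-V/def2-TZVP.

Each shift is taken against the level that produced the geometries, and I want them written down one at a time. To start, set against B3LYP-D3(BJ)/def2-SVP, B3LYP-D3(BJ)/def2-TZVP//B3LYP-D3(BJ)/def2-SVP lowers the barrier, counted from the reactant at its lowest located minimum, by 2.7 kcal/mol; both barriers are in electronic energy in the gas phase. Next, set against B3LYP-D3(BJ)/def2-SVP, M06-2X/6-311+G(d,p)//B3LYP-D3(BJ)/def2-SVP raises the barrier, counted from the reactant at its lowest located minimum, by 2.8 kcal/mol; both barriers are in electronic energy in the gas phase. Finally, set against B3LYP-D3(BJ)/def2-SVP, ωB97X-D/def2-TZVP//B3LYP-D3(BJ)/def2-SVP raises the barrier, counted from the reactant at its lowest located minimum, by 3.2 kcal/mol; both barriers are in electronic energy in the gas phase.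

What remains is where the step leads. The step has a reaction energy of -8.3 kcal/mol in electronic energy between the minima at the two ends of the path at B3LYP-D3(BJ)/def2-SVP in the gas phase. The path ends with a reaction energy of -8.7 kcal/mol in electronic energy between the minima at the two ends of the path at ωB97M-V/def2-TZVP//B3LYP-D3(BJ)/def2-SVP in the gas phase.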